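Here is the step, as drawn: `[Pd+:3]<-1<-2([c:4]3cccc([C@]4(ON=C(c5ccc(Cl)cc5)O4)C)c3)(<-[P:6](C)(c3ccccc3[P:2]2(C)C)C)<-[CH2:5]=[CH2:1]1>>[Pd+:3]<-12<-3(<-[c:4]4(cccc([cH]41)[C@]1(C)OC(c4ccc(cc4)Cl)=NO1)[CH2:5][CH2:1]2)<-[P:2](C)(C)c1ccccc1[P:6]3(C)C`. Begin at the chlorine on the far benzene ring and follow that ring to the ring of carbon, oxygen and nitrogen, then cross its methyl-bearing carbon to the aryl ring, which carries this whole group meta to C4, the carbon bonded to Pd3. Arrows in the drawing mark atoms through which ligands lend electrons to the metal, and neighbouring carbons with arrows are held side-on as one unit. The ligands on Pd3 at the start include bis(dimethylphosphino)benzene, alongside the aryl ring and the ethene carbons C1 and C5. What happens here is the shift of an aryl carbon from cationic palladium to a bound alkene. The system is a singly charged cation, treated without a counterion. A neural network potential named OrbMol v2 gave both geometries and energies. As drawn, C4-C5 forms, Pd3-C5 breaks, C1-C5 drops from a double to a single bond and Pd3-C4 loosens. This is one step of the cycle, from a complex treated as formed. On Pd3, C4 lies opposite P6 at the start and C1 opposite P2 at the end; forms with the ligands rearranged were left out.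

The forecaster saw the drawing, the kind of step, the method and a note on the starting form, but no number. The forecaster began at the metal, a square-planar cation gripped by a rigid, strongly donating chelate whose small methyl groups left crowding with little say in the step. It took the positive charge to make the bound alkene electrophilic, and it judged that P6, opposite C4, weakened the bond from palladium to the aryl ring and helped migration. With the alkene already near the coordination plane, and an aryl ring able to keep its pi system touching the metal through the saddle point, it settled on a moderate barrier. It judged the meta ring, far from the reaction site, to be only a mild electron-withdrawing group that slowed migration a little, and it took the chlorophenyl end for a spectator. It pictured an alkyl complex whose open site was filled by the ipso and ortho arene carbons, and it reasoned that a carbon-carbon sigma bond gained for a pi bond, with that contact kept, made the step clearly downhill. At the transition state it placed the forming bond fairly early to middling, with Pd3-C4 stretched only a little, as the ipso carbon stayed bound while bridging.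

OrbMol v2 was fitted to ωB97M-V/def2-TZVPD, and a small network taught at this level on like steps corrected its electronic energies. At the start the alkene already lies near the plane of the other ligands, and the cost of turning it from an upright form is not counted. Barriers are counted from the starting minimum, as gas-phase electronic energy. The step passes through a saddle point 7.7 kcal/mol above the start. The barrier belongs to a single starting conformer. Counted from the start, the final form is 20.8 kcal/mol lower, which leaves 28.5 kcal/mol for the reverse step. For the barrier the guess was 13.0 kcal/mol, 5.3 kcal/mol too high. For the end minus the start the guess stood at -14.0 kcal/mol, 6.8 kcal/mol too high. At the saddle point C4-C5 reads 2.06 Å; it is 2.71 Å at the start and 1.52 Å at the end. For C4-C5 at the saddle the forecast came to 2.00 Å, 0.06 Å too short. At the start Pd3-C4 is 2.06 Å, at the transition state 2.13 Å. For Pd3-C4 at the transition state the guess, 2.13 Å, equals what was computed. Pd3-C5 is 2.31 Å at the start, 2.30 Å at the saddle and 2.68 Å at the end. At the saddle point Pd3-C1 is 2.12 Å, at the end 2.06 Å. C1-C5 passes from 1.36 Å through 1.42 Å at the transition state to 1.53 Å. Pd3-P6 passes from 2.35 Å through 2.28 Å at the transition state to 2.22 Å. Pd3-P2 is 2.30 Å at the transition state, against 2.27 Å at the start and 2.37 Å at the end. The ring that moved stays on Pd3 at the end, side-on through C4 and its neighbour.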